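Take a hydroxyl group on one end of a carbon-carbon double bond, a methyl group on the other end, and an amino group on the carbon of a carbon-oxygen double bond: `C/[CH:7]=[CH:6]\O.N[CH:4]=[O:8]>>C[CH:7]1[O:8][CH:4](N)[CH:6]1O`. A carbon-carbon bond forms, a carbon-oxygen bond forms, a carbon-carbon double bond becomes a single bond and a carbon-oxygen double bond becomes a single bond: this step and the other members of its class, steps that start from two molecules, taken from a public data set and computed anew, share this pattern of bonds. The class takes in which changing bonds share an atom and leaves out all else in a structure; in size the members go up to 10 non-hydrogen atoms.

What are the two molecules? The first is an enol with a chain of three carbons and its double bond between C6 and C7. C6 bears the hydroxyl group and one hydrogen, and C7 bears the methyl group and one hydrogen. The second is formamide: C4 carries the amino group, one hydrogen and the doubly bonded O8. Which atoms join up? You pair the hydroxyl-bearing carbon with the carbonyl carbon, and C6-C4 forms. You pair the methyl-bearing carbon with the carbonyl oxygen, and C7-O8 forms. What becomes of the two double bonds? C6-C7 drops to a single bond, and C4-O8 drops to a single bond. How many atoms take part? Four: C4, C6, C7 and O8, and at the saddle point they form a ring of four atoms. And what comes out? An oxetane, whose new ring holds three carbons and one oxygen. C4 now bears the amino group beside the ring oxygen, C6 the hydroxyl group and C7 the methyl group.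

In this class two molecules meet at the saddle point; level, geometries and harmonic frequencies: B3LYP-D3(BJ)/def2-SVP; ideal gases, 298.15 K, 1 atm each; barriers count from the separated molecules. A Gibbs free energy of activation adds to the electronic barrier the changes in zero-point energy, thermal enthalpy and, times minus the temperature, entropy. This step's barrier goes from 59.7 kcal/mol in electronic energy to 72.3 kcal/mol in free energy: by +12.6 kcal/mol. The entropy term alone comes to +12.9 kcal/mol: at the saddle point two molecules move as one unit, and free motion has turned into vibration. +13.7 kcal/mol is the median correction over 181 of the class's steps, and +12.1 kcal/mol to +15.3 kcal/mol holds four in five of them; the step told here lies inside that range. The rule to carry over: electronic barrier plus 13.7 kcal/mol gives the barrier in free energy, within 1.6 kcal/mol for at least four in five counted steps. On this step the rule predicts 73.4 kcal/mol, the calculation finds 72.3 kcal/mol, 1.1 kcal/mol away, inside the margin.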